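Let us put the step on the board: `C[C:3](C)=[N+:5]=[N-:8].COC(OC)[C:9]#[C:6]C>>COC(OC)[C:9]1=[C:6](C)[N:8]=[N:5][C:3]1(C)C`. C3 carries two methyl groups and is double-bonded to N5, which is bonded to the terminal N8, and formal charges stand on N5 and N8. Across the triple bond, C6 carries a methyl group, and C9 carries a carbon with two methoxy groups and one hydrogen. The drawing tells us what has to happen: C3-C9 and N8-C6 form, C3-N5 drops to a single bond, C6-C9 drops to a double bond, and a ring of five atoms closes in the product.

As drawn, from left to right, this step is a 1,3-dipolar cycloaddition of a diazo compound to an alkyne.

We locate the saddle point, where the reacting atoms form a ring of five atoms, and the minima on both sides at B3LYP-D3(BJ)/def2-SVP. Every other level on our board is a single point on those geometries. How high is the barrier at the geometry's own level? What value does each other level give, and how far is it from the first one? What reaction energy stands beside each?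

Before we write any energy, we fix the terms: the setting, unless another is named: electronic energy, B3LYP-D3(BJ)/def2-SVP, the gas phase, with a barrier measured from the separated molecules. The calculation gives a 7.9 kcal/mol barrier in electronic energy above the separated molecules at B3LYP-D3(BJ)/def2-SVP in the gas phase. Beside it we write a -59.0 kcal/mol reaction energy in electronic energy between the separate, relaxed molecules of the two sides at B3LYP-D3(BJ)/def2-SVP in the gas phase.

Now we keep the basis set of the geometry and write a 17.4 kcal/mol barrier in electronic energy above the separated molecules at B3LYP/def2-SVP//B3LYP-D3(BJ)/def2-SVP in the gas phase. Its partner on the board is a -48.5 kcal/mol reaction energy in electronic energy between the separate, relaxed molecules of the two sides at B3LYP/def2-SVP//B3LYP-D3(BJ)/def2-SVP in the gas phase. With B3LYP-D3(BJ)/def2-SVP as the reference, B3LYP/def2-SVP//B3LYP-D3(BJ)/def2-SVP gives a barrier, counted from the separated molecules, that is 9.5 kcal/mol higher, in electronic energy in the gas phase.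

Then we change the basis set and arrive at a 16.5 kcal/mol barrier in electronic energy above the separated molecules at B3LYP/6-31G(d)//B3LYP-D3(BJ)/def2-SVP in the gas phase. Next to that stands a -51.2 kcal/mol reaction energy in electronic energy between the separate, relaxed molecules of the two sides at B3LYP/6-31G(d)//B3LYP-D3(BJ)/def2-SVP in the gas phase. With B3LYP-D3(BJ)/def2-SVP as the reference, B3LYP/6-31G(d)//B3LYP-D3(BJ)/def2-SVP gives a barrier, counted from the separated molecules, that is 8.6 kcal/mol higher, in electronic energy in the gas phase.

Another basis set comes next, on the functional of the geometry's own level, and there we find an 11.1 kcal/mol barrier in electronic energy above the separated molecules at B3LYP-D3(BJ)/def2-TZVP//B3LYP-D3(BJ)/def2-SVP in the gas phase. We add a -53.0 kcal/mol reaction energy in electronic energy between the separate, relaxed molecules of the two sides at B3LYP-D3(BJ)/def2-TZVP//B3LYP-D3(BJ)/def2-SVP in the gas phase. With B3LYP-D3(BJ)/def2-SVP as the reference, B3LYP-D3(BJ)/def2-TZVP//B3LYP-D3(BJ)/def2-SVP gives a barrier, counted from the separated molecules, that is 3.2 kcal/mol higher, in electronic energy in the gas phase.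

Two other functionals, each on the basis set of the geometry, close the round. The first yields an 8.0 kcal/mol barrier in electronic energy above the separated molecules at PBE0-D3(BJ)/def2-SVP//B3LYP-D3(BJ)/def2-SVP in the gas phase. We note a -67.0 kcal/mol reaction energy in electronic energy between the separate, relaxed molecules of the two sides at PBE0-D3(BJ)/def2-SVP//B3LYP-D3(BJ)/def2-SVP in the gas phase. With B3LYP-D3(BJ)/def2-SVP as the reference, PBE0-D3(BJ)/def2-SVP//B3LYP-D3(BJ)/def2-SVP moves the barrier, counted from the separated molecules, by no more than 0.1 kcal/mol, in electronic energy in the gas phase: the two values count as about the same.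

The second yields an 11.1 kcal/mol barrier in electronic energy above the separated molecules at ωB97X-D/def2-SVP//B3LYP-D3(BJ)/def2-SVP in the gas phase. Our board then takes a -65.4 kcal/mol reaction energy in electronic energy between the separate, relaxed molecules of the two sides at ωB97X-D/def2-SVP//B3LYP-D3(BJ)/def2-SVP in the gas phase. With B3LYP-D3(BJ)/def2-SVP as the reference, ωB97X-D/def2-SVP//B3LYP-D3(BJ)/def2-SVP gives a barrier, counted from the separated molecules, that is 3.2 kcal/mol higher, in electronic energy in the gas phase. Outside that comparison, for steps of this kind the more reliable ωB97M-V/def2-TZVP puts the reaction energy about 8 kcal/mol lower than B3LYP-D3(BJ)/def2-TZVP does, which would make it about -61 kcal/mol for this step. ωB97M-V/def2-TZVP also gives this step a barrier of 11.5 kcal/mol.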